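A phenyl ring with a cyano group in the meta position at one end, a vinyl group at the other: that is what you see on the reacting atoms in `N#Cc1cccc([C:2]#[N+:1][N-:6][CH:5]=[CH2:4])c1>>N#Cc1cccc([C:2]2=[N:1][N:6]=[CH:5][CH2:4]2)c1`. As drawn, from left to right, this step is a 1,5-electrocyclisation of an N-vinyl nitrile imine. What is the molecule on the left? It is an open chain. C2 carries the phenyl ring and is triply bonded to N1; N1 bears a formal plus charge and is joined to N6; N6 bears a formal minus charge and is joined to C5 of the vinyl group. C5 carries one hydrogen, and C4, the methylene end, carries two. And on the right? You have a neutral molecule built on a five-membered ring of three carbons and two adjacent nitrogens, with the cyanophenyl group as its substituent. Which bond is new? It is C2-C4, and it closes the ring. Which bonds are gone? None, as drawn; what changes elsewhere is bond order. C2-N1 is a double bond on the right, N6-C5 rises to a double bond, and C5-C4 drops to a single bond. Electronic energies in the gas phase are used throughout; the two levels differ in how the energy is computed, not in the structures: the geometries are those of B3LYP-D3(BJ)/def2-SVP; by reaction energy is meant the difference between the reactant and the product, each at its lowest located minimum. From B3LYP/def2-SVP to B3LYP-D3(BJ)/def2-SVP this step's reaction energy goes from -36.8 kcal/mol to -39.0 kcal/mol: a shift of -2.2 kcal/mol. In this class, with 133 steps counted, the shift has its median at -1.5 kcal/mol; -2.1 kcal/mol to -0.7 kcal/mol holds eight of ten; among those counted, this step lies under that span. On a further step of the class, take 1.5 kcal/mol off the value at B3LYP/def2-SVP, and the result estimates that step's reaction energy at B3LYP-D3(BJ)/def2-SVP; 0.8 kcal/mol is the margin (how far that span reaches from its median); that margin is on the change of level alone. This step by the rule: -36.8 kcal/mol less 1.5 kcal/mol comes to -38.3 kcal/mol, against -39.0 kcal/mol at B3LYP-D3(BJ)/def2-SVP, 0.7 kcal/mol away, inside the margin; a step beyond the span's end nearer the median can still lie inside the margin, which is the span's longer side. With the geometries unchanged, a better level, ωB97M-V/def2-TZVP, gives this step a reaction energy of -51.5 kcal/mol.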